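`COC(=O)[C@@H:1]1CC[CH2:6][N:3]1[C:5](=[O:2])[CH2:4]n1c([N+](=O)[O-])cnc1C`

On both sides of this step every bond stays in place, and so do the saturated nitrogen ring, the methyl ester on C1 and the nitroimidazole at the end of the chain. Here is the molecule: `COC(=O)[C@@H:1]1CC[CH2:6][N:3]1[C:5](=[O:2])[CH2:4]n1c([N+](=O)[O-])cnc1C`. The motion is a rotation about the carbon-nitrogen bond of a tertiary amide. The ring sits at one end of that axis, and the carbonyl with its arm sits at the other. The source of the coordinates and energies is the neural network potential OrbMol v2. C5 carries O2 and C4, and C4 is a methylene that joins the carbonyl to a ring nitrogen of the imidazole. That imidazole nitrogen has the nitro-bearing carbon on one flank and the methyl-bearing carbon on the other. N3 is bonded to C1, the ring carbon with the ester, and to C6, a plain ring methylene.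

The drawing leaves several things open. Which ring carbon holds the side of O2, and does that change? Which way does the carbonyl swing? Does N3 stay planar on the way over? What happens to the bonds around C5, and how steep is the climb?

The side of O2 is held by C1 before the turn and by C6 after the turn. Before the turn the torsion O2-C5-N3-C6 is about 180°, at the saddle point 37°, after the turn about 0°. At the saddle point the torsion angle O2-C5-N3-C1 comes to -82°; it is about 0° before the turn and about 175° after the turn. At the saddle point C1 and C6 straddle the carbonyl plane and lean toward O2. Now for the bond under the turn. C5-N3 reads 1.43 Å in the transition structure, against 1.34 Å before the turn and 1.35 Å after the turn. At the transition state the angle sum at N3 comes to about 330°; it is 360° before the turn and 360° after the turn. Just one of the two paths over the top was calculated. Two neighbours of the axis remain, starting with the arm. At the saddle point C5-C4 measures 1.51 Å; it is 1.53 Å before the turn and 1.53 Å after the turn. OrbMol v2 was fitted to ωB97M-V in def2-TZVPD. C5-O2 runs from 1.22 Å before the turn to 1.20 Å in the transition state and to 1.22 Å after the turn. Now the energies. Values are gas-phase electronic energy, measured from the starting form. The step costs a climb of 16.6 kcal/mol to the saddle point. The path started from one starting conformer. The second minimum sits 1.8 kcal/mol above the first. The path also carries a return barrier of 14.8 kcal/mol.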